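`CC/[CH:1]=[CH:6]/C(=[OH+])[C:3](F)=[CH2:2]`

The bonds to be made and broken can be read off the atom labels C1, C2, C3 and C6 in `CC/[CH:1]=[CH:6]/C(=[OH+])[C:3](F)=[CH2:2]>>CC[C@H:1]1[CH2:2][C+:3](F)C(O)=[CH:6]1`. The step drawn here, read from left to right, is a Nazarov cyclisation. C2-C1 is the one bond that has to be made, and nothing has to be broken outright: no atom leaves. C2-C3 drops to a single bond, and C6-C1 drops to a single bond. The reactant is a cation, a protonated ketone with the positive charge drawn on an oxygen that carries one hydrogen. The carbon double-bonded to that oxygen has no label; call it the central carbon. It stands in the middle of a stretch of five carbons: C1, C6, the central carbon, C3, C2. On one side lies the double bond between C1 and C6, drawn trans, with an ethyl group on C1 and one hydrogen on each of the two atoms. On the other side lies the double bond between C3 and C2, where C3 bears a fluorine and C2 is a bare methylene end with two hydrogens. The product is a five-membered ring of C1, C2, C3, the central carbon and C6. C1 now bears the ethyl group, one hydrogen and the new bond to C2, and it is a stereocentre as drawn. The positive charge is now drawn on C3, beside its fluorine, the oxygen is a hydroxyl group on the central carbon, and a new double bond runs from that carbon to C6. Electronic energies in the gas phase, barriers from the reactant at its lowest located minimum; both levels on geometries from B3LYP-D3(BJ)/def2-SVP. This step's barrier reads 25.1 kcal/mol at B3LYP/def2-SVP and 23.3 kcal/mol at B3LYP-D3(BJ)/def2-SVP, a move by -1.8 kcal/mol. Of its class 130 steps are computed alike: for them that move has a median of -1.5 kcal/mol, and eight of ten lie between -2.3 kcal/mol and -0.6 kcal/mol: this step lies inside that span. The barrier at B3LYP/def2-SVP with the class's median added came within 0.9 kcal/mol of the barrier at B3LYP-D3(BJ)/def2-SVP in eight of ten or more of these steps: allow for as much on a next step of the class. On this step itself 25.1 kcal/mol with the median added gives 23.6 kcal/mol, 0.3 kcal/mol from the 23.3 kcal/mol at B3LYP-D3(BJ)/def2-SVP: within that allowance; without the median added the miss is 1.8 kcal/mol; this step is itself among the 130 steps counted.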